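Which bonds are made and which are lost on going from the two molecules to the ring in `[N-:2]=[N+:5]=[O:4].COC(=O)OC[C:3]#[CH:7]>>COC(=O)OC[c:3]1[o:4][n:5][n:2][cH:7]1`?

The step drawn here, read from left to right, is a 1,3-dipolar cycloaddition of nitrous oxide to an alkyne.

Two bonds have to be made, O4-C3 and N2-C7, and no pair of bonded atoms is parted. The left side holds two molecules. Nitrous oxide, `[N-:2]=[N+:5]=[O:4]`, is a three-atom chain of N2, N5 and O4 with a double bond on each side of N5; N5 bears the formal positive charge, N2 bears the formal negative charge, and O4 is the neutral end. The alkyne `[CH:7]#[C:3]COC(=O)OC` is terminal: C3 and C7 share the triple bond, C7 carries one hydrogen, and C3 carries a methylene group. That methylene group is bonded to an oxygen of a carbonate, whose other single-bonded oxygen bears a methyl group. The right side holds one molecule, `COC(=O)OC[c:3]1[cH:7][n:2][n:5][o:4]1`, with a five-membered ring of C3, O4, N5, N2 and C7: one oxygen, two nitrogens and two carbons. O4-C3 joins the oxygen end of the dipole to the substituted alkyne carbon, and N2-C7 joins the nitrogen end to the carbon with the hydrogen. C3-C7, O4-N5 and N5-N2 are ring bonds in the product, and the drawn formal charges are gone.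

Electronic energies in the gas phase are used throughout; by reaction energy is meant the difference between the separate, relaxed molecules of the two sides; the geometries come from B3LYP-D3(BJ)/def2-SVP and stay the same at both levels.

For this step the calculation gives a reaction energy of -47.0 kcal/mol at B3LYP-D3(BJ)/def2-SVP and of -41.1 kcal/mol at B3LYP-D3(BJ)/def2-TZVP: a shift of +5.9 kcal/mol.

For this class (119 counted steps), the same change of level shifts the reaction energy by +5.8 kcal/mol in the median, by +5.3 kcal/mol to +6.3 kcal/mol in eight of ten; among those counted, this step lies inside that span.

Given a further step of the class, the reaction energy at B3LYP-D3(BJ)/def2-TZVP is estimated as the one at B3LYP-D3(BJ)/def2-SVP plus 5.8 kcal/mol; 0.5 kcal/mol is the margin, that span's farthest reach from its median; it is the shift's spread that the margin measures: how near either level comes to the true value is another matter.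

Worked on this step, -47.0 kcal/mol plus 5.8 kcal/mol makes -41.2 kcal/mol, where B3LYP-D3(BJ)/def2-TZVP gives -41.1 kcal/mol; the difference, 0.1 kcal/mol, is inside the margin; taken over unchanged, the value at B3LYP-D3(BJ)/def2-SVP would lie 5.9 kcal/mol from the one at B3LYP-D3(BJ)/def2-TZVP.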